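In `O=[C:8]1[CH:3]=[C:6](Cl)[C@@H:9]1c1cccnc1>>O=[C:8]=[CH:3]/[C:6](Cl)=[CH:9]\c1cccnc1`, a chlorine atom stands on C6 and a pyridine ring on C9, and C8 next to C9 carries the carbonyl oxygen. C3 and C9 each bear one hydrogen. The pyridine ring is joined to C9 through a carbon atom that is separated from the ring nitrogen by one further ring carbon.

The step drawn here, read from left to right, is an electrocyclic ring opening of a cyclobutenone to a vinylketene.

What does the reactant hold? `O=[C:8]1[CH:3]=[C:6](Cl)[C@@H:9]1c1cccnc1` has a four-membered carbon ring, running C8, C3, C6, C9 and back to C8. C8 is the ring's carbonyl carbon, bonded to both C3 and C9. C3 and C6 share the ring's one carbon-carbon double bond, so the chlorine stands on an alkene carbon. C9 is the ring's saturated carbon and a stereocentre, with hydrogen, the pyridine ring, C6 and C8 as its four neighbours.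

Which bonds change? C8-C9 breaks, and the ring is open at that point. C8-C3 rises to a double bond. C3-C6 drops to a single bond. C6-C9 rises to a double bond. No new bond joins atoms that were apart in the reactant, and the bonds to chlorine and to the pyridine ring stay as drawn.

What is new in the product? `O=[C:8]=[CH:3]/[C:6](Cl)=[CH:9]\c1cccnc1` is an open chain with the oxygen at one end and the pyridine ring at the other. C8 now bears two double bonds, one to oxygen and one to C3. C9 is now an alkene carbon holding hydrogen and the pyridine ring, and C6 beside it keeps the chlorine.

Counted from the reactant at its lowest located minimum; in this class one molecule passes through the saddle point; all at B3LYP-D3(BJ)/def2-SVP in the gas phase, the geometries and harmonic frequencies too.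

Added here is the change in zero-point energy, the energy that a molecule's vibrations keep even at absolute zero.

22.8 kcal/mol in electronic energy, 21.1 kcal/mol with zero-point energy: a correction of -1.7 kcal/mol.

Over 606 counted reactions of the class: a median of -1.7 kcal/mol, -1.9 kcal/mol to -1.5 kcal/mol for four in five.

For a further reaction of the class: its electronic barrier less 1.7 kcal/mol, margin 0.2 kcal/mol: enough in at least four of five counted reactions.

Here: 22.8 kcal/mol less 1.7 kcal/mol leaves 21.1 kcal/mol, against 21.1 kcal/mol computed: 0.0 kcal/mol apart, inside the margin.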